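Start with what sits on the reacting atoms in `C=CC[N+:3](=[CH2:5])[O-:1].COC[C:4](C)=[CH2:2]>>C=CC[N:3]1[CH2:5][C@@:4](C)(COC)[CH2:2][O:1]1`. Take the left-hand molecule. N3 carries an allyl group and a formal positive charge, O1 is bonded to it and carries a formal negative charge, and C5 is a bare methylene end, double-bonded to N3. Now the second molecule. C4 bears a methyl group and a methoxymethyl group, and C2 is a methylene end, double-bonded to C4. You can see that C5 and C2 each hold two hydrogens, while C4 holds none. On the right-hand side you can count a ring of five atoms: N3, C5, C4, C2 and O1. The allyl group stays on N3, with its own double bond drawn alike on both sides. The methyl and methoxymethyl groups stay on C4, which is now a ring carbon bonded to four carbons. In the ring, C5 is bonded to N3 and C4, and C2 to C4 and O1. O1 stays bonded to N3, so the ring holds a nitrogen-oxygen bond.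

The step drawn here, read from left to right, is a 1,3-dipolar cycloaddition of a nitrone to an alkene.

Now read the bonds off the two sides. Two new bonds form, C5-C4 and O1-C2. C5-N3 drops to a single bond, and C4-C2 drops to a single bond. The formal charges on N3 and O1 are gone on the right-hand side.

That is what the drawing gives you. For the numbers, note that unless something else is named, barriers are counted from the complex of the two partners and given in electronic energy, in the gas phase, at B3LYP-D3(BJ)/def2-SVP. Note too that the charges are IAO charges and the bond orders are of Wiberg's kind, in the IAO basis.

Put your finger on C5 and C4, and on O1 and C2. How far apart do these pairs stand on the way up, and at what energy? 25% into the stretch of the path in which the bonds change, the electronic energy at B3LYP-D3(BJ)/def2-SVP in the gas phase stands at 11.1 kcal/mol above the complex of the two partners; C5-C4 is 2.43 Å long (bond order 0.14), O1-C2 is 2.34 Å long (0.15).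

Stay with C5-C4 and O1-C2. How high is the barrier to closing them? The calculation gives a 16.4 kcal/mol barrier at B3LYP-D3(BJ)/def2-SVP in the gas phase, in electronic energy, above the complex of the two partners. Right beside it stands a 20.2 kcal/mol barrier at ωB97M-V/def2-TZVP//B3LYP-D3(BJ)/def2-SVP in the gas phase, in electronic energy, above the complex of the two partners.

Where does the transition state lie? Early or late is judged here by the bond orders: on average the two forming bonds have come 42% of their way at the transition state (early under 40%, late over 60%), which makes it central; the place on the way, in per cent of the stretch, is a second measure. 50% of the stretch of the path in which the bonds change lies before the transition state. Along the path the bonds change in one stage.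

Now you cross the barrier. Look again at C5 and C4, and at O1 and C2. 98% into the stretch of the path in which the bonds change, the electronic energy at B3LYP-D3(BJ)/def2-SVP in the gas phase stands at 12.9 kcal/mol below the complex of the two partners; C5-C4 is 1.59 Å long (bond order 0.93), O1-C2 is 1.54 Å long (0.90). The point at 98% of that stretch is not the path's end: its energy stands 8.8 kcal/mol above the minimum at the product end of the path. For the step as drawn, the calculation has a reaction energy of -21.7 kcal/mol at B3LYP-D3(BJ)/def2-SVP in the gas phase, in electronic energy, between the minima at the two ends of the path.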